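`C[O:6][C:5](O)(O)[C:7](C)=[CH2:4]`

Let us start with the ring of four atoms in which everything happens: O6, C5, C7 and C4. Look at the reactant, `C[O:6][C:5](O)(O)[C:7](C)=[CH2:4]`. The methoxy oxygen O6 is bonded to C5, the carbon that also carries two hydroxyl groups. C5 is bonded to C7, which bears a methyl group, and C7 is doubly bonded to the methylene end C4. Now look at the product, `C[O:6][CH2:4][C:7](C)=[C:5](O)O`. Where is the methoxy group? It stands on C4. So C4-O6 forms and C5-O6 breaks. In the drawn structures C7-C4 drops to a single bond and C5-C7 rises to a double bond. The whole change reads `C[O:6][C:5](O)(O)[C:7](C)=[CH2:4]>>C[O:6][CH2:4][C:7](C)=[C:5](O)O`.

What is open? You can ask three things. Do the two carbon-oxygen bonds change together or one after the other? Where on the path does the transition state lie? And how high is the barrier for a methoxy group that moves across such a ring?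

Two conventions come before we walk the path. On bonding, charges are IAO charges and bond orders are Wiberg bond orders in the IAO basis. On energies, barriers are counted from the minimum at the reactant end of the path; unless something else is named they are given in electronic energy, in the gas phase, at B3LYP-D3(BJ)/def2-SVP.

Begin at the reactant end and look at the oxygen and its two carbon partners. How long is each contact there? In the calculation, at 1% of the stretch of the path in which the bonds change the electronic energy at B3LYP-D3(BJ)/def2-SVP in the gas phase is 23.2 kcal/mol above the minimum at the reactant end of the path, with C4-O6 at 2.67 Å (bond order 0.02), C5-O6 at 1.51 Å (0.85).

Now keep your eye on the same two distances as we turn to the sequence of the two events. Which of them moves and which one waits? The computed bond orders settle it: along the path C4-O6 lags behind C5-O6. You can pin this down for each bond. For the old bond, C5-O6 reaches half of its change at 32% of the stretch of the path in which the bonds change. For the new bond, C4-O6 reaches half of its change at 71% of that stretch.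

Where is the top of the path? Here the transition state comes at 60% of that stretch. How high is it? The path itself has a 59.7 kcal/mol barrier in electronic energy above the minimum at the reactant end of the path at B3LYP-D3(BJ)/def2-SVP in the gas phase. Single-point energies on the same geometries give a 65.0 kcal/mol barrier in electronic energy above the minimum at the reactant end of the path at ωB97M-V/def2-TZVP//B3LYP-D3(BJ)/def2-SVP in the gas phase.

What remains is the product end. Look once again at O6 and ask which carbon holds it now, and what the energy is at that place. The optimised path shows that at 99% of the stretch of the path in which the bonds change the electronic energy at B3LYP-D3(BJ)/def2-SVP in the gas phase is 36.9 kcal/mol above the minimum at the reactant end of the path, with C4-O6 at 1.54 Å (bond order 0.86), C5-O6 at 2.43 Å (0.03).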